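How does the step `CC(=O)[C:3](C)=[N+:6]=[N-:8].CC(=O)OC[C:7]#[C:2]C>>CC(=O)OC[C:7]1=[C:2](C)[C@:3](C)(C(C)=O)[N:6]=[N:8]1` run along its path, from the reactant end to the product end, and how high is its barrier?

In the diazo compound `CC(=O)[C:3](C)=[N+:6]=[N-:8]`, C3 carries a methyl group and an acetyl group, and it is joined to N6, which is joined in turn to the terminal N8. In the alkyne `CC(=O)OC[C:7]#[C:2]C`, C2 carries a methyl group, and C7 carries a methylene group whose oxygen belongs to an acetate ester. Each end of the triple bond bears one carbon substituent, and one carbon stands between C7 and the ester oxygen. The step drawn here, read from left to right, is a 1,3-dipolar cycloaddition of a diazo compound to an alkyne.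

The product `CC(=O)OC[C:7]1=[C:2](C)[C@:3](C)(C(C)=O)[N:6]=[N:8]1` tells which atoms meet: C3 is joined to C2, and N8 is joined to C7. Two bonds form, C3-C2 and N8-C7. The product holds a ring of five atoms, running C3, N6, N8, C7, C2. The methyl group and the acetyl group both stay on C3, the methyl group stays on C2, and the ester-bearing methylene group stays on C7. C3-N6 drops to a single bond. C2-C7, a triple bond in the alkyne, is drawn as a double bond in the ring.

What stays open is where the transition state lies on the path and how high it stands. For the numbers below, unless the sentence names something else, read every energy as electronic energy at B3LYP-D3(BJ)/def2-SVP in the gas phase and every barrier as measured from the complex of the two partners. Also, charges are IAO charges and bond orders are Wiberg bond orders in the IAO basis. The path runs in one stage.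

The atoms to watch along the way are C3 and C2 on one side, N8 and C7 on the other. Once 25% of the stretch of the path in which the bonds change lies behind, the electronic energy at B3LYP-D3(BJ)/def2-SVP in the gas phase has come to 21.7 kcal/mol above the complex of the two partners; C3-C2 measures 2.41 Å (bond order 0.18), N8-C7 measures 2.28 Å (0.20).

Where does the transition state lie? The transition state is reached at 35% of the stretch of the path in which the bonds change. How far have the forming bonds come at that point? The two forming bonds have made 28% of their change in bond order at the transition state, on average: by that measure (under 40% early, over 60% late) it is early; where it lies on the way, in per cent of the stretch, is another measure.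

How high does the transition state stand? The calculation gives a 22.8 kcal/mol barrier at B3LYP-D3(BJ)/def2-SVP in the gas phase, in electronic energy, above the complex of the two partners. Beside it stands a 24.1 kcal/mol barrier at ωB97M-V/def2-TZVP//B3LYP-D3(BJ)/def2-SVP in the gas phase, in electronic energy, above the complex of the two partners.

On the other side of the saddle point, attention stays on C3, C2, N8 and C7. Once 98% of the stretch of the path in which the bonds change lies behind, the electronic energy at B3LYP-D3(BJ)/def2-SVP in the gas phase has come to 25.9 kcal/mol below the complex of the two partners; C3-C2 measures 1.59 Å (bond order 0.94), N8-C7 measures 1.52 Å (1.02).

Note that the point at 98% of that stretch is not the path's end: its energy stands 12.4 kcal/mol above the minimum at the product end of the path. The step carries a -38.3 kcal/mol reaction energy at B3LYP-D3(BJ)/def2-SVP in the gas phase, in electronic energy, between the minima at the two ends of the path.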